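`CN(C)C(=O)[C:7]1=[CH:4][CH2:8][C:9](=O)[O:2][CH2:5]1`

The dimethylamide group sits on C7, a ring carbon joined by a double bond to C4, in this step: `CN(C)C(=O)[C:7]1=[CH:4][CH2:8][C:9](=O)[O:2][CH2:5]1>>CN(C)C(=O)[C:7]([CH:4]=[CH2:8])=[CH2:5].O=[C:9]=[O:2]`. As drawn, from left to right, this step is a retro-hetero-Diels-Alder loss of carbon dioxide from a 3,6-dihydro-2-pyranone to a diene.

The reactant `CN(C)C(=O)[C:7]1=[CH:4][CH2:8][C:9](=O)[O:2][CH2:5]1` is a six-membered ring of C7, C4, C8, C9, O2 and C5. C4 carries one hydrogen, and C8 and C5 carry two each. C9 is the carbonyl carbon of the ring's ester group and O2 is its ester oxygen, with C8 bonded to C9 and C5 bonded to O2. Two bonds break, C8-C9 and C5-O2, and the one ring becomes two molecules. C9 leaves with both of its oxygens as carbon dioxide, `O=[C:9]=[O:2]`. O2-C9 rises to a double bond. The other four ring carbons make up the diene `[CH2:8]=[CH:4][C:7](=[CH2:5])C(=O)N(C)C`. C4-C8 rises to a double bond, C7-C5 rises to a double bond, and C4-C7 drops to a single bond. C8 and C5 are the two methylene ends of the diene, and the dimethylamide group stands on its inner carbon C7.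

Barriers are told in electronic energy, at B3LYP-D3(BJ)/def2-SVP; no structure was relaxed in a solvent model: each such model acts on the gas-phase geometries as they are; as its zero a barrier has the reactant at its lowest located minimum. In the gas phase this step's barrier is 39.2 kcal/mol; in a conductor-like polarizable continuum model of acetonitrile it is 37.9 kcal/mol; that makes a shift of -1.3 kcal/mol. Taking the 493 counted steps of the class together, the shift of the barrier has -2.4 kcal/mol as its median and -4.2 kcal/mol to -0.8 kcal/mol as the span of eight in ten; this step, itself counted, lies within that span. As for a further step of this class, the estimate of the barrier in the conductor-like model of acetonitrile is the value in the gas phase less 2.4 kcal/mol, the margin being 1.8 kcal/mol (so far does the span reach from its median); the margin is as wide as the shift scatters in the class and says nothing of a model's accuracy; the margin of this class is larger than half of its median shift (1.8 kcal/mol against 2.4 kcal/mol): in eight of ten counted steps the barrier shifts the same way, by -4.2 kcal/mol at one end and -0.8 kcal/mol at the other. Carried out on this step, the rule gives 39.2 kcal/mol less 2.4 kcal/mol, that is 36.8 kcal/mol, and the calculation in the conductor-like model of acetonitrile has 37.9 kcal/mol, and that leaves 1.1 kcal/mol, inside the margin; without the 2.4 kcal/mol of the rule the gap is 1.3 kcal/mol.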